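In `CC(C)C[C:8](=[O:3])[CH:2]=[C:7]=[O:5].C[C:1]#[CH:9]>>CC(C)C[c:8]1[o:3][c:1](C)[cH:9][c:7](=[O:5])[cH:2]1` two bonds have to be made, O3-C1 and C7-C9, and none has to be broken outright. As drawn, from left to right, this step is a [4+2] cycloaddition of an alpha-oxoketene with an alkyne to a 4H-pyran-4-one. The oxoketene `CC(C)C[C:8](=[O:3])[CH:2]=[C:7]=[O:5]` is an open chain. Its carbon C8 carries the ketone oxygen O3 and an isobutyl group, whose methylene end is attached directly to C8. C2 stands next to C8 and bears one hydrogen atom. C7 stands next to C2 and is the ketene carbon, double-bonded to C2 on one side and to O5 on the other. The four atoms O3, C8, C2 and C7 make an unbroken chain, and its two ends, O3 and C7, are the atoms that take up the new bonds. The alkyne `C[C:1]#[CH:9]` is propyne. Its triple bond joins C1, which carries the methyl group, to C9, which carries the terminal hydrogen atom. The drawn product pairs O3 with C1 and C7 with C9. That product, `CC(C)C[c:8]1[o:3][c:1](C)[cH:9][c:7](=[O:5])[cH:2]1`, holds one six-membered ring with one oxygen atom in it. Going round from the oxygen, the ring atoms are O3, C1, C9, C7, C2 and C8. O5 stays on C7 as a carbonyl oxygen outside the ring. The methyl group stands on C1 and the isobutyl group on C8, so both alkyl substituents flank the ring oxygen O3. C2 and C9 keep their hydrogen atoms and flank C7. Around the two new bonds the drawn bonding shifts. C1-C9 drops from a triple to a double bond. O3-C8 drops to a single bond. C2-C7 drops to a single bond, and C8-C2 rises to a double bond. All of these changes belong to the same step, and its path runs from the saddle point down to both of its ends. Energies are electronic, at B3LYP-D3(BJ)/def2-SVP in the gas phase, counted from the complex of the two partners; how far a bond has come means the share made of its change in Wiberg bond order between the path's two ends. 18.4 kcal/mol up to the saddle point, -57.9 kcal/mol from end to end of the path. At the saddle point O3-C1 measures 2.31 Å (bond order 0.13) and C7-C9 measures 2.02 Å (bond order 0.37). On the mean the two forming bonds have come 23% of their way at the saddle point; the 102 steps of its class computed alike show a median of 24%, eight of ten between 15% and 27%: this step lies inside that span. Cut in two at their median reaction energy, -58.8 kcal/mol, these steps part so: the more downhill half has its saddle points at a median of 21%, the other half at 26%: in this class the bonds have come less far at the saddle points of the more downhill steps; this step is of the less downhill half. Three classes computed alike, in the order of their median reaction energies, each with that median and with the median of how far the bonds have come at its saddle points: this step's own class, 102 steps: -58.8 kcal/mol, 24%; 32 steps of the kind a Diels-Alder reaction of a 2-pyrone with an alkene: -13.6 kcal/mol, 40%; 294 steps of the kind a loss of carbon monoxide from a furan-2,3-dione to an alpha-oxoketene: +19.0 kcal/mol, 68%. Over the steps of this step's class the bond in O3-C1's place is the further along at the saddle point in 0 of every 100, the one in C7-C9's place in 81; in 19 the two are level or no call can be made; in this step C7-C9 is the further along. Within 9 points of the median of this step's class: there lie eight of ten or more of its steps, and so much a next step of the class has to allow for; less far the more downhill that next step is. At the more reliable ωB97M-V/def2-TZVP the median reaction energy for the Diels-Alder reaction of a 2-pyrone with an alkene would be about -21 kcal/mol in place of -13.6 kcal/mol.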